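`Br[C:6]#[N+:9][O-:8].COC(=O)C1=CC(=O)[CH:1]=[CH:5]C1=O`

Five atoms make up the ring in which the bonds change: C6, N9 and O8 from one molecule, C1 and C5 from the other. As drawn, the reaction is `Br[C:6]#[N+:9][O-:8].COC(=O)C1=CC(=O)[CH:1]=[CH:5]C1=O>>COC(=O)C1=CC(=O)[C@H:1]2[O:8][N:9]=[C:6](Br)[C@H:5]2C1=O`.

On the left, C6 carries the bromine and is drawn with a triple bond to N9. N9 carries a positive formal charge and O8, bonded to N9, a negative one. C1 and C5 each carry one hydrogen and are joined by a double bond inside a six-membered ring. That ring also holds two ketone groups and a second double bond, and one carbon of this second double bond bears the methyl ester group. Each of C1 and C5 is bonded to one ketone carbon. The ketone carbon on C5 is also bonded to the carbon that bears the ester group.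

On the right, C6-C5 and O8-C1 are new bonds, and no bond breaks as drawn. C5-C1 drops to a single bond, and C6-N9 is drawn as a double bond. The bromine stays on C6, and N9 stays bonded to O8. The drawing now holds a new five-membered ring, with oxygen next to nitrogen, fused to the six-membered ring.

As drawn, from left to right, this step is a 1,3-dipolar cycloaddition of a nitrile oxide to an alkene.

From here the account needs energies and bond orders. Unless something else is named, an energy here is an electronic energy at B3LYP-D3(BJ)/def2-SVP in the gas phase, and a barrier is counted from the complex of the two partners. By bond order is meant the Wiberg bond order in the IAO basis. The path has a single stage.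

The pairs of atoms to watch are C6 with C5 and O8 with C1. 3% into the stretch of the path in which the bonds change, the electronic energy at B3LYP-D3(BJ)/def2-SVP in the gas phase stands at 6.4 kcal/mol above the complex of the two partners; C6-C5 is 2.59 Å long (bond order 0.06), O8-C1 is 2.59 Å long (0.06).

Where does the transition state lie? The transition state is reached at 34% of the stretch of the path in which the bonds change.

How high is the barrier at that point? The climb comes out as an 11.1 kcal/mol barrier above the complex of the two partners, in electronic energy at B3LYP-D3(BJ)/def2-SVP in the gas phase. Right beside it stands a 13.5 kcal/mol barrier above the complex of the two partners, in electronic energy at ωB97M-V/def2-TZVP//B3LYP-D3(BJ)/def2-SVP in the gas phase.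

How far have the two forming bonds come at the transition state? At the transition state the two forming bonds stand, on average, at 26% of their change in bond order; under 40% counts as early and over 60% as late, so it is early; the per cent of the stretch measures something else, the place on the way.

The same two pairs, C6 with C5 and O8 with C1, are the ones to read at that place on the path. 34% into the stretch of the path in which the bonds change, the electronic energy at B3LYP-D3(BJ)/def2-SVP in the gas phase stands at 11.1 kcal/mol above the complex of the two partners; C6-C5 is 2.21 Å long (bond order 0.28), O8-C1 is 2.32 Å long (0.21). At 34% of that stretch the path is not yet at its end: the energy there lies 41.9 kcal/mol above the minimum at the product end of the path. The step as a whole comes with a -30.8 kcal/mol reaction energy between the minima at the two ends of the path, in electronic energy at B3LYP-D3(BJ)/def2-SVP in the gas phase. For steps of this kind the more reliable ωB97M-V/def2-TZVP puts the reaction energy about 10 kcal/mol lower than B3LYP-D3(BJ)/def2-SVP does, which would make it about -41 kcal/mol for this step.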